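In `C/[CH:8]=[CH:3]/[CH2:5][O:1]/[CH:7]=[CH:2]/CO>>C[C@H:8]([CH:3]=[CH2:5])[C@H:2](CO)[CH:7]=[O:1]`, the bond to be made is C2-C8 and the bond to be broken is O1-C5. As drawn, from left to right, this step is a Claisen-type [3,3]-sigmatropic rearrangement of an allyl vinyl or allyl aryl ether, sulfide or amine.

What is the molecule on the left? It is an open-chain ether, with O1 bonded to C5 and C7. C5 is a methylene carbon joined to C3, and C3 is doubly bonded to C8. C7 is doubly bonded to C2. Both double bonds are drawn trans.

What sits at the ends of the two double bonds? C8 carries a methyl group and C2 carries a hydroxymethyl group.

What is the molecule on the right? It is an open-chain aldehyde, with C7 as the aldehyde carbon. C7-O1 rises to a double bond and C2-C7 drops to a single bond. C3 and C5 make up a terminal vinyl group on C8. C5-C3 rises to a double bond and C3-C8 drops to a single bond.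

What does the product drawing add at the new bond? C2 and C8 are stereocentres, each drawn with a set configuration.

All energies are electronic energies in the gas phase; reaction energies are differences between the reactant and the product, each at its lowest located minimum; only the level of the energy changes: the geometries are those of B3LYP-D3(BJ)/def2-SVP. At M06-2X/def2-TZVP this step's reaction energy is -14.0 kcal/mol; at ωB97M-V/def2-TZVP it is -16.7 kcal/mol, a shift of -2.7 kcal/mol. Among the 2,197 steps counted for this class, the shift has a median of -2.6 kcal/mol, eight of ten from -3.4 kcal/mol to -1.4 kcal/mol; among those counted, this step lies inside that span. As to a further step of the class, take 2.6 kcal/mol off its reaction energy at M06-2X/def2-TZVP to estimate the one at ωB97M-V/def2-TZVP, allowing 1.2 kcal/mol (how far the span above reaches from its median); that margin is on the change of level alone. For this step the rule yields -14.0 kcal/mol less 2.6 kcal/mol, that is -16.6 kcal/mol; at ωB97M-V/def2-TZVP the calculation gives -16.7 kcal/mol; the difference, 0.1 kcal/mol, is inside the margin.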